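`C[S@:3](=[O:2])[CH2:7]/[CH:4]=[CH:1]/c1cccnc1`

A methyl group and an oxygen sit on the sulfur S3, and a pyridine ring sits on the alkene carbon C1, in the step `C[S@:3](=[O:2])[CH2:7]/[CH:4]=[CH:1]/c1cccnc1>>C[S:3][O:2][C@H:1](c1cccnc1)[CH:4]=[CH2:7]`. The step drawn here, read from left to right, is a [2,3]-sigmatropic rearrangement of an allylic sulfoxide or selenoxide (the Mislow-Evans type). The reactant, `C[S@:3](=[O:2])[CH2:7]/[CH:4]=[CH:1]/c1cccnc1`, is a sulfoxide: S3 bears the methyl group, a double bond to O2 and a single bond to the methylene carbon C7, and it is drawn with a defined configuration. C7 is joined to C4, and C4 is joined by a double bond to C1, which carries one hydrogen and the pyridine ring. That ring has six atoms, one of them nitrogen, and one ring carbon separates the point of attachment from the nitrogen. Across the C1-C4 double bond, C7 and the pyridine ring stand trans as drawn. The methyl group stays on S3 and the pyridine ring stays on C1 in the product as drawn. The atoms whose bonds change are C1, C4, C7, S3 and O2, and at the saddle point they form a ring of five atoms. One bond forms and one breaks: C1-O2 forms and C7-S3 breaks. C4-C7 rises to a double bond, C1-C4 drops to a single bond, and S3-O2 drops to a single bond. The product, `[CH2:7]=[CH:4][C@H:1]([O:2][S:3]C)c1cccnc1`, is a sulfenate ester: the new bond joins O2 to C1, which now bears a vinyl group ending in C7 and is drawn as a stereocentre, while S3 now bears the methyl group and O2 alone. Both barriers are electronic energies in the gas phase, counted from the reactant at its lowest located minimum, on geometries from B3LYP-D3(BJ)/def2-SVP. +0.4 kcal/mol: by so much this step's barrier moves from M06-2X/def2-TZVP, 25.6 kcal/mol, to ωB97M-V/def2-TZVP, 26.0 kcal/mol. That move has a median of +0.4 kcal/mol in its class (63 steps computed alike) and runs from -0.3 kcal/mol to +1.0 kcal/mol in eight of ten: this step lies inside that span. A small median move, +0.4 kcal/mol: what counts on a next step of this class computed alike is the allowance, 0.7 kcal/mol around the barrier at M06-2X/def2-TZVP with the median added: it held in eight of ten or more of these steps. For this step the sum is 26.0 kcal/mol and the barrier at ωB97M-V/def2-TZVP 26.0 kcal/mol: 0.0 kcal/mol apart, within the allowance; without the median added the miss is 0.4 kcal/mol; this step is one of the 63 steps counted.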